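`C[C:8](=[O:6])[C:2](CC#N)=[C:9]=[O:1].[CH2:5]=[O:4]>>C[C:8]1=[C:2](CC#N)[C:9](=[O:1])[O:4][CH2:5][O:6]1`

`C[C:8](=[O:6])[C:2](c1ncco1)=[C:9]=[O:1].[CH2:5]=[O:4]>>C[C:8]1=[C:2](c2ncco2)[C:9](=[O:1])[O:4][CH2:5][O:6]1`

The two reactions shown share their class: either one, taken from left to right as drawn, is a [4+2] cycloaddition of an alpha-oxoketene with a carbonyl compound to a 1,3-dioxin-4-one.

The cyanomethyl member and the oxazol-2-yl member share the same reacting parts. On the left-hand side of each stand two molecules. One is the alpha-oxoketene, in which C2 carries an acetyl group, with O6 double-bonded to C8, and is double-bonded to the ketene carbon C9, which holds O1. The other is formaldehyde, with C5 double-bonded to O4. On the right-hand side of each stands one molecule, a six-membered ring with two ring oxygens and a methylene carbon between them. Two new bonds close that ring: O6-C5 and C9-O4. C5-O4 drops to a single bond, and so do O6-C8 and C2-C9, while C8-C2 rises to a double bond.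

The one change from member to member is the group on C2. In the cyanomethyl member it is a methylene carbon bearing a cyano group. In the oxazol-2-yl member it is an oxazole ring, joined through the ring carbon between its oxygen and its nitrogen. On both sides of each reaction, that group stands directly on C2, an atom whose bonds to C8 and C9 both change. The new bond at C9 lies one atom away from C2, and the new bond at O6 lies two atoms away.

Lower means more negative or less positive, and a lower member is named only where the two differ by more than 1.0 kcal/mol; either member's reaction energy is a difference between the separate, relaxed molecules of the two sides: right-hand side less left-hand side; what is compared throughout is the electronic reaction energy in the gas phase; the structures of reactants and products were optimised once, at B3LYP-D3(BJ)/def2-SVP, and both levels use them.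

The cyanomethyl member's reaction energy at B3LYP/def2-SVP amounts to -34.4 kcal/mol, the oxazol-2-yl member's to -32.6 kcal/mol: a difference of 1.8 kcal/mol, and the cyanomethyl member lies lower.

Taken at B3LYP-D3(BJ)/def2-SVP, the reaction energy is -39.1 kcal/mol in the cyanomethyl member's case and -36.9 kcal/mol in the oxazol-2-yl member's; the two differ by 2.2 kcal/mol, with the cyanomethyl member the lower.

The difference, the oxazol-2-yl member's reaction energy less the cyanomethyl member's, is what a formal exchange would cost or give: the oxazol-2-yl member's reaction forwards together with the cyanomethyl member's backwards.

Putting B3LYP-D3(BJ)/def2-SVP in place of B3LYP/def2-SVP shifts the cyanomethyl member's reaction energy by -4.7 kcal/mol and the oxazol-2-yl member's by -4.3 kcal/mol; the difference reads +1.8 kcal/mol at B3LYP/def2-SVP and +2.2 kcal/mol at B3LYP-D3(BJ)/def2-SVP and so changes by 0.4 kcal/mol.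

For 824 pairs from 468 reactions of the class, a reaction energy shifts by 5.6 kcal/mol in the median, a difference by 0.5 kcal/mol (sizes only); eight in ten differences change by 1.1 kcal/mol at most; of 568 pairs with a lower member at B3LYP/def2-SVP, that member is still the lower at B3LYP-D3(BJ)/def2-SVP in 499, the other one in 1, and the call is too close in 68; that count includes this pair.

For one more pair from the class, take the difference at B3LYP-D3(BJ)/def2-SVP to be its value at B3LYP/def2-SVP: within 1.1 kcal/mol of that value eight times out of ten; in 499 of the 568 ranked pairs the lower member stays the same; single reaction energies are shifted at least twice as much, 5.6 kcal/mol against 0.5 kcal/mol in the median; what is measured is the change of level, not the error of either level.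

This pair's own difference changes by 0.4 kcal/mol between the two settings, within the rule's 1.1 kcal/mol; and the cyanomethyl member keeps the lower reaction energy from B3LYP/def2-SVP to B3LYP-D3(BJ)/def2-SVP.

How often such an estimate holds was counted on some computed cases of the class; for further cases it may hold less often.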